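The reacting atoms of the two molecules carry few groups, as the drawing of the step shows: `C[CH2:5][OH:6].C[C:7](C)=[N:1]c1ccncc1>>C[CH:5]=[O:6].C[CH:7](C)[NH:1]c1ccncc1`. On the left, C5 carries a methyl group, the oxygen O6 and the hydrogen H5, and O6 carries H6. In the other molecule, C7 carries two methyl groups and is double-bonded to N1, and N1 carries a pyridine ring. H5 moves from C5 to C7, and H6 moves from O6 to N1. So H5-C7 and H6-N1 form, while H5-C5 and O6-H6 break. As drawn, C5-O6 rises to a double bond and C7-N1 drops to a single bond. As drawn, from left to right, this step is an uncatalysed transfer of two hydrogens from an alcohol to an imine.

The forecaster reasoned that moving H5 between the two carbons should be costly with no metal or acid present, and it expected the barrier to carry that cost. The forecaster argued that H6 settling on N1 would ease the transfer of H5. So it expected the change in O6-H6 to come before the change in H5-C5. The forecaster judged that the cost of oxidising the alcohol would roughly balance the gain from reducing the imine, so the transition state should sit near the middle of the path. It reasoned that the two hydrogen motions would be coupled in one cyclic transition state, and that no separated ion pair would survive, so the path should run in one stage.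

For what follows, the level is B3LYP-D3(BJ)/def2-SVP in the gas phase, the energies are given in electronic energy and a barrier is counted from the complex of the two partners, unless something else is named. The bond orders are of Wiberg's kind, in the IAO basis and the charges are IAO charges. The atoms to watch on the climb are H5 and H6: once 25% of the stretch of the path in which the bonds change lies behind, the electronic energy at B3LYP-D3(BJ)/def2-SVP in the gas phase has come to 17.2 kcal/mol above the complex of the two partners; H5-C7 measures 1.76 Å (bond order 0.08), H6-N1 measures 1.52 Å (0.20), H5-C5 measures 1.11 Å (0.86), O6-H6 measures 1.00 Å (0.68).

Where does the transition state lie? The transition state is reached at 49% of the stretch of the path in which the bonds change. The blind forecast that the transition state would be central holds: early or late is judged here by the bond orders: on average the four forming and breaking bonds have come 52% of their way at the transition state (early under 40%, late over 60%), which makes it central; the place on the way, in per cent of the stretch, is a second measure.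

How high is the barrier? The calculation gives a 36.7 kcal/mol barrier in electronic energy above the complex of the two partners at ωB97M-V/def2-TZVP//B3LYP-D3(BJ)/def2-SVP in the gas phase. Beside it stands a 29.9 kcal/mol barrier in electronic energy above the complex of the two partners at B3LYP-D3(BJ)/def2-SVP in the gas phase. The blind forecast of 38.0 kcal/mol for the barrier in electronic energy above the complex of the two partners at B3LYP-D3(BJ)/def2-SVP in the gas phase lies 8.1 kcal/mol over the calculated value.

Do O6-H6 and H5-C5 change together or one after the other? The blind forecast that O6-H6 would change before H5-C5 along the path has the numbers leaning in its favour: they put O6-H6 ahead, though not by enough on every measure for a firm call. The two bonds each have a midpoint of their own: O6-H6 reaches half of its change at 42% of the stretch of the path in which the bonds change, and H5-C5 reaches half of its change at 55% of that stretch. As for the shape of the profile, the blind forecast that the path would run in one stage holds: the path has a single stage.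

Past the saddle point, the atoms to read are again H5 and H6: once 98% of the stretch of the path in which the bonds change lies behind, the electronic energy at B3LYP-D3(BJ)/def2-SVP in the gas phase has come to 11.1 kcal/mol above the complex of the two partners; H5-C7 measures 1.12 Å (bond order 0.84), H6-N1 measures 1.02 Å (0.84), H5-C5 measures 1.79 Å (0.08), O6-H6 measures 1.80 Å (0.06). From the point at 98% of that stretch the energy has 19.2 kcal/mol yet to fall to the minimum at the product end of the path. The step has a -8.1 kcal/mol reaction energy in electronic energy between the minima at the two ends of the path at B3LYP-D3(BJ)/def2-SVP in the gas phase. At this level and between these minima, the step is more downhill than the rough balance of oxidation and reduction that the forecaster expected.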